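The groups on the reacting atoms are easy to read in `CC(=O)c1ccc(/[N:5]=[C:4](\C)[N-:2][N+:8]#[C:9]C)cc1>>CC(=O)c1ccc(-[n:5]2[c:9](C)[n:8][n:2][c:4]2C)cc1`. C9 carries a methyl group, and so does C4. N5 carries a benzene ring, and that ring holds an acetyl group in the para position. N2 bears the formal negative charge and N8 the formal positive charge. N8 is tied to C9 by a triple bond, and C4 is tied to N5 by a double bond. Follow the chain from one end and you meet C9, N8, N2, C4 and N5 in turn.

Now compare the two sides of the drawing. The new bond is C9-N5, which forms in this step. N2-C4 gains double-bond character, N8-C9 drops from a triple to a double bond, and C4-N5 drops to a single bond. The product holds a five-membered ring with the aryl group on one of its nitrogens. The acetyl group and both methyl groups come through unchanged on the right-hand side.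

The step drawn here, read from left to right, is a ring closure of an N-imidoyl nitrile imine to a 4H-1,2,4-triazole.

Anyone planning to make this ring wants two things from the calculation. How high is the barrier, and how much energy does the step release? A second question comes with the first: how far do those numbers differ from one level to the next?

The saddle point and the minima on both sides were optimised at B3LYP-D3(BJ)/def2-SVP in the gas phase. Every other level here is a single point on those geometries. What follows is electronic energy at B3LYP-D3(BJ)/def2-SVP in the gas phase wherever nothing else is named, with each barrier counted from the reactant at its lowest located minimum.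

For the climb from the open chain to the saddle point, the calculation finds a barrier of 5.4 kcal/mol in electronic energy above the reactant at its lowest located minimum at B3LYP-D3(BJ)/def2-SVP in the gas phase. The step as a whole comes out with a reaction energy of -49.3 kcal/mol in electronic energy between the separate, relaxed molecules of the two sides at B3LYP-D3(BJ)/def2-SVP in the gas phase.

The next level keeps the functional and swaps the basis set. Here the climb comes to a barrier of 5.1 kcal/mol in electronic energy above the reactant at its lowest located minimum at B3LYP-D3(BJ)/def2-TZVP//B3LYP-D3(BJ)/def2-SVP in the gas phase. The whole step has a reaction energy of -48.1 kcal/mol in electronic energy between the separate, relaxed molecules of the two sides at B3LYP-D3(BJ)/def2-TZVP//B3LYP-D3(BJ)/def2-SVP in the gas phase. Set against B3LYP-D3(BJ)/def2-SVP, B3LYP-D3(BJ)/def2-TZVP//B3LYP-D3(BJ)/def2-SVP moves the barrier, counted from the reactant at its lowest located minimum, by 0.2 kcal/mol, which counts as about the same, both in electronic energy in the gas phase.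

A third basis set comes last, still with the same functional. The climb now stands at a barrier of 4.3 kcal/mol in electronic energy above the reactant at its lowest located minimum at B3LYP-D3(BJ)/6-31G(d)//B3LYP-D3(BJ)/def2-SVP in the gas phase. For the whole step, the calculation has a reaction energy of -52.0 kcal/mol in electronic energy between the separate, relaxed molecules of the two sides at B3LYP-D3(BJ)/6-31G(d)//B3LYP-D3(BJ)/def2-SVP in the gas phase. Outside that comparison, ωB97M-V/def2-TZVP, which benchmarks usually find more accurate, gives this step a reaction energy of -56.8 kcal/mol on the same geometries.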